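Here is the problem as it is set. You are given the step `C/[CH:8]=[CH:1]/N.C[CH2:6][CH:4]=O>>C[C@H:8]([C@@H:1](N)[CH:4]=O)[CH2:6]C`, in which the enamine `C/[CH:8]=[CH:1]/N` and the aldehyde `C[CH2:6][CH:4]=O` give one molecule, `C[CH2:6][C@H:8](C)[C@@H:1](N)[CH:4]=O`. How high is the barrier, and which of the two forming bonds, C4-C1 or C6-C8, is further along at the transition state? For the convention of the answer, the level is B3LYP-D3/TZVP in the gas phase and the energies are given in electronic energy, unless something else is named; a barrier is counted from the separate reactants, each as the data set optimised it on its own. The saddle point and the energies, at B3LYP-D3/TZVP, come from the RGD1 data set, which assigned the saddle point to this reaction with a trained classifier and reports no path followed from it at a DFT level; ours, on the data set's geometries, are the bond orders and charges, at B3LYP-D3(BJ)/def2-SVP.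

Now the solution, and you begin with the drawings alone. Which bonds change? In the aldehyde, C6 is the methylene carbon bonded to the carbonyl carbon C4. In the enamine, C1 bears the amino group and is doubly bonded to C8, which bears a methyl group. In the product C4 is bonded to C1 and C6 is bonded to C8. So C4-C1 forms, C6-C8 forms and C6-C4 breaks, while C1-C8 drops to a single bond. What shape does that give the transition state? The four reacting carbons make a ring of four atoms.

What would you say about the height of the barrier with no computer at hand? The forecaster reasoned that the amino group pushes electron density toward C8, so that the carbonyl carbon would want to bond there and not at C1. It thought the nitrogen lone pair should therefore work against the bonds that have to form. The forecaster judged an alkyl carbon to be a poor migrating group. It reasoned also that adding a sigma bond to a pi bond on four centres has the wrong orbital symmetry, and a very high barrier was expected.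

The calculation gives a barrier of 68.9 kcal/mol in electronic energy at B3LYP-D3/TZVP in the gas phase (above the separate reactants, each as the data set optimised it on its own). On that height: the blind forecast of 62.0 kcal/mol for the barrier in electronic energy at B3LYP-D3/TZVP in the gas phase (above the separate reactants, each as the data set optimised it on its own) was 6.9 kcal/mol too low. What about the two sides of the step? The calculation gives a reaction energy of -15.7 kcal/mol in electronic energy at B3LYP-D3/TZVP in the gas phase (between the molecules of the two sides, each as the data set optimised it on its own). For the way back you then have an 84.6 kcal/mol reverse barrier in electronic energy at B3LYP-D3/TZVP in the gas phase (above the product as the data set optimised it on its own).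

Next question: where does C6 stand at the saddle point? The forecaster pictured the migrating carbon roughly between its old and its new partner. It expected C6 to be slightly closer to C4 than to C8.

The calculated saddle point shows C6-C8 at 2.52 Å and C4-C1 at 1.65 Å and C6-C4 at 2.04 Å at the transition state. On the forming bond of C6: the forecast of 2.25 Å for C6-C8 was 0.27 Å too short. On the breaking bond: the forecast of 2.15 Å for C6-C4 was 0.11 Å too long, which counts as a hit.

How far has each bond come? You need a measure for that: by bond order is meant the Wiberg bond order in the IAO basis, by charge the IAO charge, at B3LYP-D3(BJ)/def2-SVP on the data set's geometries. On the two forming bonds: C4-C1 has made 73% of its change in bond order at the transition state, and C6-C8 has made 24% of its change in bond order. For the breaking bond, C6-C4 has made 51% of its change in bond order. The former double bond shows a bond order of 1.16 for C1-C8. And where does charge sit in the four-membered ring? The calculation finds C6 with a charge of -0.30 e and C4 with a charge of 0.19 e. As one figure for how evenly the bonds change, the calculation gives a synchronicity of 0.74 at the transition state.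

Answer: a barrier of 68.9 kcal/mol in electronic energy at B3LYP-D3/TZVP in the gas phase (above the separate reactants, each as the data set optimised it on its own); C4-C1 further along than C6-C8 at the transition state.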